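Take the step `C[C:3]1=[CH:1]CC[CH:4]=[CH:8]1.CC(=O)OC[CH:6]=[O:5]>>CC(=O)OC[C@H:6]1[C@@H:1]2CC[C@@H:4]([CH:8]=[C:3]2C)[O:5]1` and look first at what sits on the reacting atoms. The six-membered ring of the first partner holds two double bonds, one between C1 and C3, the other between C4 and C8. C3 carries a methyl group, and that places the methyl group right next to the end atom C1. The second partner is an aldehyde: C6 carries the carbonyl oxygen O5, a hydrogen and an acetoxymethyl group.

The step drawn here, read from left to right, is a hetero-Diels-Alder reaction of a diene with a heterodienophile.

Which bonds change? C1-C6 forms, and C4-O5 forms. C1-C3 drops to a single bond, C8-C4 drops to a single bond, C6-O5 drops to a single bond, and C3-C8 rises to a double bond. The reacting atoms make a ring of six atoms at the transition state, which is endo with the acetoxymethyl group as reference.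

How high should the barrier be? The forecaster reasoned that an aldehyde was a weak partner for a diene because its carbon-oxygen double bond was strong. It argued that the oxygen end was not very electrophilic. The acetoxymethyl group should help somewhat, since it would pull a little electron density away. And how much energy should come back at the end? The forecaster reasoned that two pi bonds were traded for two sigma bonds. It expected the strong carbonyl pi bond and the bicyclic framework to limit the energy released.

Let us fix the terms first: unless the sentence names something else, read every energy as electronic energy at ωB97M-V/def2-TZVP on geometries from B3LYP-D3(BJ)/def2-SVP in the gas phase and every barrier as measured from the separated molecules. The saddle point stands at a barrier of 19.7 kcal/mol in electronic energy above the separated molecules at ωB97M-V/def2-TZVP//B3LYP-D3(BJ)/def2-SVP in the gas phase. The blind forecast of 25.0 kcal/mol for the barrier in electronic energy above the separated molecules at ωB97M-V/def2-TZVP//B3LYP-D3(BJ)/def2-SVP in the gas phase came out 5.3 kcal/mol too high.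

Now you bring in the vibrations. Start with zero-point energy, which brings a barrier of 21.7 kcal/mol in electronic energy with zero-point energy above the separated molecules at ωB97M-V/def2-TZVP//B3LYP-D3(BJ)/def2-SVP in the gas phase. Enthalpy then gives a barrier of 21.1 kcal/mol in enthalpy above the separated molecules at ωB97M-V/def2-TZVP//B3LYP-D3(BJ)/def2-SVP in the gas phase. What about free energy? At this stage you have a barrier of 34.7 kcal/mol in free energy (harmonic, 1 atm) above the separated molecules at ωB97M-V/def2-TZVP//B3LYP-D3(BJ)/def2-SVP in the gas phase. The treatment of low modes after Grimme places each vibration's entropy between that of a harmonic oscillator and that of a free rotor, the softer the vibration the closer to the rotor, and it leaves zero-point energy and enthalpy harmonic. Apply it and you arrive at a barrier of 35.7 kcal/mol in free energy (low modes after Grimme, 1 atm) above the separated molecules at ωB97M-V/def2-TZVP//B3LYP-D3(BJ)/def2-SVP in the gas phase. Change the standard state and you reach a barrier of 32.8 kcal/mol in free energy (harmonic, 1 M) above the separated molecules at ωB97M-V/def2-TZVP//B3LYP-D3(BJ)/def2-SVP in the gas phase and a barrier of 33.8 kcal/mol in free energy (low modes after Grimme, 1 M) above the separated molecules at ωB97M-V/def2-TZVP//B3LYP-D3(BJ)/def2-SVP in the gas phase.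

From where do you count? Every value so far starts at the separated molecules. Take the complex of the two partners as the zero, and the calculation has a barrier of 24.0 kcal/mol in electronic energy above the complex of the two partners at ωB97M-V/def2-TZVP//B3LYP-D3(BJ)/def2-SVP in the gas phase. On that same zero, free energy comes as a barrier of 28.4 kcal/mol in free energy (harmonic, 1 atm) above the complex of the two partners at ωB97M-V/def2-TZVP//B3LYP-D3(BJ)/def2-SVP in the gas phase. How far apart do the two zeros lie? Counted from the complex of the two partners the barrier in electronic energy at B3LYP-D3(BJ)/def2-SVP in the gas phase is 6.4 kcal/mol higher than counted from the separated molecules. The depth of the complex is no sharp number here: in a double-zeta basis close partners borrow each other's basis functions, and that lowers both the complex and the transition state by a few kcal/mol against the separated molecules.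

Where does the step lead? The separated species give a reaction energy that comes to -23.9 kcal/mol in electronic energy between the separate, relaxed molecules of the two sides at ωB97M-V/def2-TZVP//B3LYP-D3(BJ)/def2-SVP in the gas phase. The blind forecast of -13.0 kcal/mol for the reaction energy in electronic energy between the separate, relaxed molecules of the two sides at ωB97M-V/def2-TZVP//B3LYP-D3(BJ)/def2-SVP in the gas phase came out 10.9 kcal/mol too high. The two ends of the path show a reaction energy that comes to -19.6 kcal/mol in electronic energy between the minima at the two ends of the path at ωB97M-V/def2-TZVP//B3LYP-D3(BJ)/def2-SVP in the gas phase. A second value for those ends is a reaction energy that comes to -16.6 kcal/mol in electronic energy between the minima at the two ends of the path at B3LYP-D3(BJ)/def2-SVP in the gas phase.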